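Start with what the drawing shows. The reactant `C[C@H]1[CH2:9]C/[C:6]1=[N:5]\O` is a four-membered carbon ring. One ring carbon, C6, carries the oxime: a double bond from C6 to N5, with a hydroxyl group on N5. On one side of C6 sits the ring carbon with the methyl group, on the other side an unsubstituted methylene. C9 is the remaining ring carbon, joined to the methyl-bearing carbon and to that methylene, and it holds H9. With labels the reactant is `C[C@@H]1/[C:6](=[N:5]/O)C[CH2:9]1`.

In the step, N5-H9 forms and C9-H9 breaks. The product `C[C@@H]1[C+:6]([NH:5]O)C[CH-:9]1` is drawn with a positive charge on C6, a negative charge on C9, and a nitrogen that now carries both a hydrogen and the hydroxyl group. C6-N5 drops to a single bond in the drawing.

What would one expect from these structures alone? The forecaster reasoned that nothing around C9 could support a negative charge, since it saw only hydrogens and ring carbons there. It reasoned that the hydroxyl group on N5 would do nothing much for either charge. The product should therefore be costly to reach, and the forecaster concluded that the transition state would be late. The forecaster pictured the hydrogen moving in a tight cyclic array of C9, C6, N5 and H9, with a bent and poorly aligned transfer. With no partner to relay the hydrogen, the forecaster expected a very demanding climb and fixed a value for it. From the late position the forecaster inferred that the bond from C9 to H9 would be largely gone by the time the hydrogen came close to N5, so that the breaking would run ahead of the forming. The forecaster expected a single transition state with no resting place on the way, so one stage.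

Now the path itself, from the reactant end. Two conventions come in here: energies are given in electronic energy at B3LYP-D3(BJ)/def2-SVP in the gas phase, unless something else is named, and a barrier is counted from the minimum at the reactant end of the path. Also, charges are IAO charges and bond orders are Wiberg bond orders in the IAO basis.

The place to look is the hydrogen between its two partners at the top of the profile. There, 40% into the stretch of the path in which the bonds change, the electronic energy at B3LYP-D3(BJ)/def2-SVP in the gas phase stands at 98.2 kcal/mol above the minimum at the reactant end of the path; N5-H9 is 1.18 Å long (bond order 0.60), C9-H9 is 1.79 Å long (0.32). As to position, the blind forecast that the transition state would be late holds: judged by how far the bond changes have come, the transition state is late.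

The top of the path gives a barrier in electronic energy above the minimum at the reactant end of the path at B3LYP-D3(BJ)/def2-SVP in the gas phase that comes to 98.2 kcal/mol. A single-point check on the same geometry returns a barrier in electronic energy above the minimum at the reactant end of the path at ωB97M-V/def2-TZVP//B3LYP-D3(BJ)/def2-SVP in the gas phase that comes to 98.2 kcal/mol. Concerning the height: the blind forecast of 55.0 kcal/mol for the barrier in electronic energy above the minimum at the reactant end of the path at B3LYP-D3(BJ)/def2-SVP in the gas phase lies 43.2 kcal/mol under the calculated value.

Which of the two bonds to H9 moves when? The blind forecast that C9-H9 would change before N5-H9 along the path does not hold: along the path N5-H9 and C9-H9 change together.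

Beyond the top, the thing to watch is where H9 settles on N5, how distant C9 has become, and what the energy does on the product side. Close to the end of the stretch, 95% into the stretch of the path in which the bonds change, the electronic energy at B3LYP-D3(BJ)/def2-SVP in the gas phase stands at 92.5 kcal/mol above the minimum at the reactant end of the path; N5-H9 is 1.05 Å long (bond order 0.83), C9-H9 is 2.48 Å long (0.07).

That leaves the overall form of the profile, where the blind forecast that the path would run in one stage holds: the path has a single stage.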